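`CC(C)(C)[CH:8]=[N+:1]=[N-:4].N#CC[C:7]#[CH:6]>>CC(C)(C)[C@@H:8]1[N:1]=[N:4][CH:6]=[C:7]1CC#N`

`CC(C)(C)[CH:8]=[N+:1]=[N-:4].FC(F)[C:7]#[CH:6]>>CC(C)(C)[C@H:8]1[N:1]=[N:4][CH:6]=[C:7]1C(F)F`

As drawn, from left to right, either reaction is a 1,3-dipolar cycloaddition of a diazo compound to an alkyne.

Single change between the two structures: the group on C7. The cyanomethyl member has a cyanomethyl group there, a methylene carbon carrying a cyano group; the difluoromethyl member has a difluoromethyl group, one carbon carrying two fluorines and a hydrogen. The rest of the two structures is identical. The diazo molecule has a tert-butyl group on C8, which also holds one hydrogen, and the chain runs on from C8 through N1 to N4, with a formal plus charge on N1 and a formal minus charge on N4. The alkyne is terminal: C6 holds a hydrogen and is triple-bonded to C7. Two bonds form, C8-C7 and N4-C6, and no bond breaks as drawn. C8-N1 drops to a single bond, and C7-C6 goes from triple to double. C7 is an atom that gains a bond, and the changed group stands directly on it. Each product is a ring of five atoms, C8, N1, N4, C6 and C7, with a double bond between N1 and N4 and another between C6 and C7. In the ring, C8 carries the tert-butyl group and its hydrogen, and C7 carries the member's own group.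

A gap is called only where it is larger than 1.0 kcal/mol; each structure is the one optimised in the gas phase, and the solvent model is laid on it by a single point; the zero of both barriers is the separated molecules; the kind of energy and the level stay the same throughout: electronic energy, at B3LYP-D3(BJ)/def2-SVP.

The barriers in the gas phase are 8.9 kcal/mol for the cyanomethyl member and 3.7 kcal/mol for the difluoromethyl member: the difluoromethyl member has the lower one, by 5.2 kcal/mol.

In a conductor-like polarizable continuum model of toluene, the cyanomethyl member has a barrier of 10.3 kcal/mol and the difluoromethyl member one of 5.0 kcal/mol; the difluoromethyl member's is the lower by 5.3 kcal/mol.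

The barriers move by +1.4 kcal/mol for the cyanomethyl member and by +1.3 kcal/mol for the difluoromethyl member between the gas phase and the conductor-like model of toluene; the gap, the difluoromethyl member's barrier less the cyanomethyl member's, goes from -5.2 kcal/mol to -5.3 kcal/mol: a move of 0.1 kcal/mol.

For the 326 pairs counted in this class, which 312 reactions make up, a gap moves by 0.3 kcal/mol in the median where a barrier moves by 0.9 kcal/mol (sizes alone), and by 0.7 kcal/mol or less in eight pairs of ten; the order that is called in the gas phase, in 225 pairs, stands in the conductor-like model of toluene in 211, is turned round in none and is too close to call in 14; this pair is one of those counted.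

When a further pair of the class is taken up, the gap in the conductor-like model of toluene is usually found within 0.7 kcal/mol of the gap in the gas phase; the barriers themselves move at least twice as far: 0.9 kcal/mol in the median against 0.3 kcal/mol; these numbers are on the change of medium alone, not on how true the continuum model is.

With 0.1 kcal/mol, the move of this pair's gap lies within the 0.7 kcal/mol that eight of ten keep; and the order stands: the lower barrier is the difluoromethyl member's in the gas phase and in the conductor-like model of toluene.

How often such an estimate holds was counted on some computed cases of the class; for further cases it may hold less often.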